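Let us start with what sits where on the ring in this drawing: `N#Cc1ccc([C:4]2=[C:10](Cl)[C:8](=[O:5])[C:6](=[O:9])[O:7]2)cc1>>N#Cc1ccc([C:4]([C:10](Cl)=[C:8]=[O:5])=[O:7])cc1.[C-:6]#[O+:9]`. The ring with the two carbonyls has five members. C4 carries a phenyl ring with a cyano group at its para position, and C10, its partner in the ring double bond, carries the chlorine. C8 bears the carbonyl oxygen O5, C6 bears the carbonyl oxygen O9, and O7 joins C6 back to C4.

As drawn, from left to right, this step is a loss of carbon monoxide from a furan-2,3-dione to an alpha-oxoketene.

Two bonds must break, O7-C6 and C6-C8, and C6 leaves with O9. In the drawn product O7-C4 rises to a double bond, C8-C10 rises to a double bond, C6-O9 rises to a triple bond and C10-C4 drops to a single bond.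

From the structures one would expect that moderate heating should be enough for this ring to give up carbon monoxide. The forecaster reasoned that C6-C8 should be the weaker of the two bonds, because two carbonyls joined directly should repel each other. It expected C6-C8 to stretch first while O7 stayed bound to C6. The forecaster thought that O7-C6 would give way later, because donation from O7 into the C6 carbonyl should strengthen it. The forecaster pictured a central transition state, with C6-C8 stretched and O7-C6 only slightly lengthened. The forecaster expected one transition state on a path in two recognisable stages. It reasoned that the rest of the O7-C6 cleavage would come on the descent.

Unless something else is named, barriers are counted from the minimum at the reactant end of the path and given in electronic energy, in the gas phase, at B3LYP-D3(BJ)/def2-SVP. Charges are IAO charges and bond orders are Wiberg bond orders in the IAO basis.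

Walking the path from the reactant end, we watch O7-C6 and C6-C8: 23% of the way along the stretch of the path in which the bonds change, the electronic energy at B3LYP-D3(BJ)/def2-SVP in the gas phase lies 24.4 kcal/mol above the minimum at the reactant end of the path; O7-C6 measures 1.82 Å (bond order 0.50), C6-C8 measures 1.73 Å (0.72).

Where on this stretch does the transition state lie? The transition state comes at 55% of the stretch of the path in which the bonds change.

How high does that transition state stand? The calculation gives a barrier that comes to 32.0 kcal/mol in electronic energy above the minimum at the reactant end of the path at ωB97M-V/def2-TZVP//B3LYP-D3(BJ)/def2-SVP in the gas phase. The path's own figure is a barrier that comes to 34.4 kcal/mol in electronic energy above the minimum at the reactant end of the path at B3LYP-D3(BJ)/def2-SVP in the gas phase. The blind forecast of 28.0 kcal/mol for the barrier in electronic energy above the minimum at the reactant end of the path at B3LYP-D3(BJ)/def2-SVP in the gas phase turned out 6.4 kcal/mol too low.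

The blind forecast that the transition state would be central does not hold: at the transition state the two breaking bonds stand, on average, at 73% of their change in bond order; under 40% counts as early and over 60% as late, so it is late; the per cent of the stretch measures something else, the place on the way.

Do O7-C6 and C6-C8 change together, or one after the other? The blind forecast that C6-C8 would change before O7-C6 along the path does not hold: along the path O7-C6 changes before C6-C8. Counted bond by bond, O7-C6 has made half of its change by 24% of the stretch of the path in which the bonds change, and C6-C8 has made half of its change by 44% of that stretch.

And the overall shape of the path? The blind forecast that the path would run in two stages holds: the path runs in two stages through a single transition state, with no minimum between them.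

We return to the same two bonds, O7-C6 and C6-C8: 100% of the way along the stretch of the path in which the bonds change, the electronic energy at B3LYP-D3(BJ)/def2-SVP in the gas phase lies 30.5 kcal/mol above the minimum at the reactant end of the path; O7-C6 measures 2.52 Å (bond order 0.06), C6-C8 measures 2.70 Å (0.05).

At 100% of that stretch the path is not yet at its end: the energy there lies 5.4 kcal/mol above the minimum at the product end of the path. The step comes with a 25.1 kcal/mol reaction energy in electronic energy between the minima at the two ends of the path at B3LYP-D3(BJ)/def2-SVP in the gas phase. This step's reaction energy is better taken from ωB97M-V/def2-TZVP, which on the same geometries gives +17.4 kcal/mol.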